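`C[C@:7]1(c2cc(F)cc(F)c2)[CH:5]=[CH:8][CH2:9]1`

The one position that varies is the group on C7. I list what is tried there: 3,5-difluorophenyl, 4-pyridyl, 4-nitrophenyl, trimethoxysilyl, 4-bromophenyl, 3-cyanophenyl, hydroxymethyl, nitro, pentafluoroethyl, 4-methoxyphenyl, 2-fluorophenyl and 3-nitrophenyl. That makes twelve members. C7 holds a methyl group in every one of them, so only its second substituent changes.

I write one member out in full: `C[C@:7]1(c2cc(F)cc(F)c2)[CH:5]=[CH:8][CH2:9]1>>C/[C:7](c1cc(F)cc(F)c1)=[CH:5]/[CH:8]=[CH2:9]`. Now the shared part. The reactant is a ring of four carbon atoms with one double bond. The product is an open chain of four carbons with two double bonds. I walk around the ring by its labels. C7 is joined to C5 and to C9. C5 is joined to C8 by the double bond. C8 is joined to C9, a methylene carbon. C9 links back to C7.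

One bond breaks: C7-C9. No bond forms as drawn. The others shift. C7-C5 rises to a double bond, C8-C9 rises to a double bond, and C5-C8 drops to a single bond. All four changes belong to the same step.

Where does the varied group sit? Directly on C7. That atom is one end of the bond that breaks. It is also one end of C7-C5, the bond that rises to a double bond. So the group touches the reacting atoms in all twelve members.

I sort the members by the atom bonded to C7. Eight members put a carbon of a six-membered ring there. Seven of those rings are phenyl rings, and the eighth is the 4-pyridyl ring, with a nitrogen opposite the point of attachment. Two members put a saturated carbon there: hydroxymethyl, `C[C@@]1(CO)C=CC1`, and pentafluoroethyl. One member puts silicon there: trimethoxysilyl, `CO[Si](OC)(OC)[C@]1(C)C=CC1`. One puts nitrogen there: nitro, `C[C@]1([N+](=O)[O-])C=CC1`.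

Among the phenyl rings, the place of the substituent differs. The 2-fluorophenyl ring has its fluorine ortho to the attachment. The 3-cyanophenyl and 3-nitrophenyl rings carry their groups meta. The 3,5-difluorophenyl ring has two fluorines, both meta. The 4-nitrophenyl, 4-bromophenyl and 4-methoxyphenyl rings carry theirs para. The nitro group appears in three members: meta on a ring, para on a ring, and on C7 itself.

So my questions are plain. How high is the barrier for each group? Does the atom on C7 sort the barriers? Which other quantity changes along with them?

Time for numbers. I fix my terms once: energies are given in electronic energy at ωB97M-V/def2-TZVP//B3LYP-D3(BJ)/def2-SVP in the gas phase, unless something else is named, and a barrier is counted from the reactant at its lowest located minimum. I take the silicon atom on its own: the lowest barrier in electronic energy above the reactant at its lowest located minimum at ωB97M-V/def2-TZVP//B3LYP-D3(BJ)/def2-SVP in the gas phase in the series is 30.3 kcal/mol, for the trimethoxysilyl member. Across the twelve I note a range of 9.3 kcal/mol between the lowest and the highest value of the barrier in electronic energy above the reactant at its lowest located minimum at ωB97M-V/def2-TZVP//B3LYP-D3(BJ)/def2-SVP in the gas phase in the series.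

Now the remaining members, pair by pair. I put the ring with two fluorines beside the ring with nitrogen: the barrier in electronic energy above the reactant at its lowest located minimum at ωB97M-V/def2-TZVP//B3LYP-D3(BJ)/def2-SVP in the gas phase for the 3,5-difluorophenyl member, 37.3 kcal/mol, and that for the 4-pyridyl member, 36.8 kcal/mol, are about the same. The para nitro ring comes next, with a 36.8 kcal/mol barrier in electronic energy above the reactant at its lowest located minimum at ωB97M-V/def2-TZVP//B3LYP-D3(BJ)/def2-SVP in the gas phase for the 4-nitrophenyl member. Then a para halogen beside a meta cyano group: the barrier in electronic energy above the reactant at its lowest located minimum at ωB97M-V/def2-TZVP//B3LYP-D3(BJ)/def2-SVP in the gas phase for the 4-bromophenyl member, 37.6 kcal/mol, and that for the 3-cyanophenyl member, 37.4 kcal/mol, are about the same. Then an ortho fluorine beside a meta nitro group: the barrier in electronic energy above the reactant at its lowest located minimum at ωB97M-V/def2-TZVP//B3LYP-D3(BJ)/def2-SVP in the gas phase for the 2-fluorophenyl member, 38.0 kcal/mol, and that for the 3-nitrophenyl member, 37.2 kcal/mol, are about the same. Now a saturated carbon beside a ring carbon on C7: the barrier in electronic energy above the reactant at its lowest located minimum at ωB97M-V/def2-TZVP//B3LYP-D3(BJ)/def2-SVP in the gas phase for the pentafluoroethyl member, 39.1 kcal/mol, and that for the 4-methoxyphenyl member, 38.1 kcal/mol, are about the same. The last pair puts a saturated carbon and a nitrogen on C7: the barrier in electronic energy above the reactant at its lowest located minimum at ωB97M-V/def2-TZVP//B3LYP-D3(BJ)/def2-SVP in the gas phase for the nitro member, 39.6 kcal/mol, is higher than that for the hydroxymethyl member, 37.3 kcal/mol.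

That covers all twelve groups. Now I look inside the saddle point, and I need my terms for it: the charges are IAO charges and the bond orders are of Wiberg's kind, in the IAO basis, at B3LYP-D3(BJ)/def2-SVP. How far along the path does it stand? The transition state is central in all twelve members.

Which atom do I watch? C7 carries the group that varies, so I start with its charge. In rising order of the charge on C7 at the transition state: the trimethoxysilyl member, -0.24 e; the pentafluoroethyl member, -0.01 e; the 3-cyanophenyl member, 0.05 e, and the 4-pyridyl member, 0.05 e, and the 2-fluorophenyl member, 0.06 e, and the 3,5-difluorophenyl member, 0.06 e, and the 3-nitrophenyl member, 0.06 e, and the 4-bromophenyl member, 0.06 e, and the 4-methoxyphenyl member, 0.06 e, and the 4-nitrophenyl member, 0.06 e, and the hydroxymethyl member, 0.06 e, and the nitro member, 0.07 e, about the same. Does the charge on C7 go along with the barrier here? Among the twelve members, in eleven of the nineteen pairs that differ in both, the lower barrier in electronic energy above the reactant at its lowest located minimum at ωB97M-V/def2-TZVP//B3LYP-D3(BJ)/def2-SVP in the gas phase goes with the more negative charge on C7 at the transition state, in the other eight with the more positive: the two do not go one way together; in thirteen further pairs the barrier differs though that charge does not.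

Now C9, the other end of the bond that breaks. I take three members with three different arrangements on C7, and the calculation has C9 with a charge of -0.28 e at the transition state of the trimethoxysilyl member, C9 with a charge of -0.31 e at the transition state of the hydroxymethyl member and C9 with a charge of -0.23 e at the transition state of the nitro member.

One quantity is left, the reaction energy of the ring opening. In rising order of the reaction energy in electronic energy between the separate, relaxed molecules of the two sides at ωB97M-V/def2-TZVP//B3LYP-D3(BJ)/def2-SVP in the gas phase: the 4-methoxyphenyl member, -11.5 kcal/mol, and the 4-bromophenyl member, -11.0 kcal/mol, and the trimethoxysilyl member, -11.0 kcal/mol, and the 3-nitrophenyl member, -10.7 kcal/mol, and the 3-cyanophenyl member, -10.6 kcal/mol, and the 4-pyridyl member, -10.6 kcal/mol, and the 2-fluorophenyl member, -10.5 kcal/mol, and the 3,5-difluorophenyl member, -10.5 kcal/mol, and the 4-nitrophenyl member, -10.5 kcal/mol, about the same; the hydroxymethyl member, -7.8 kcal/mol; the pentafluoroethyl member, -6.4 kcal/mol, and the nitro member, -5.5 kcal/mol, about the same. Does the reaction energy go along with the barrier here? Among the twelve members, in every pair that differs in both, the lower barrier in electronic energy above the reactant at its lowest located minimum at ωB97M-V/def2-TZVP//B3LYP-D3(BJ)/def2-SVP in the gas phase goes with the lower reaction energy between the separate, relaxed molecules of the two sides; in twelve further pairs the barrier differs though the reaction energy does not.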